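`N#C[CH:9]=[CH2:1].O=[N+]([O-])c1ccc([C:3](=[O:5])[O:6][OH:10])cc1`

What does exchanging the cyano group on C9 for a methoxy group do to the barrier of this peracid epoxidation, and what differs at the transition state?

The cyano member is drawn as `N#C[CH:9]=[CH2:1].O=[N+]([O-])c1ccc([C:3](=[O:5])[O:6][OH:10])cc1>>N#C[C@H:9]1[CH2:1][O:10]1.O=[N+]([O-])c1ccc([C:3]([OH:5])=[O:6])cc1`. The alkene there is `N#C[CH:9]=[CH2:1]`, and the methoxy member has `CO[CH:9]=[CH2:1]` in its place. The varied group sits directly on C9, which receives a new bond to O10, while C1 is a methylene end. The peracid is `[O:5]=[C:3]([O:6][OH:10])c1ccc([N+](=O)[O-])cc1` in both members. Reading the drawings, C1-O10 and C9-O10 form, O10-O6 and O10-H10 break, and H10-O5 forms. C1-C9 drops to a single bond, C3-O5 drops to a single bond, and O6-C3 rises to a double bond.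

The forecaster reasoned that O10 would act as an electrophile toward the double bond. The forecaster reasoned that the barrier would fall as the alkene became a better donor. The cyano group should pull density out of the double bond. The methoxy group should donate through its oxygen lone pair. The forecaster expected the methoxy member to have the lower barrier. The forecaster guessed a size for the gap between the two barriers.

Read every energy as electronic energy at ωB97M-V/def2-TZVP on geometries from B3LYP-D3(BJ)/def2-SVP in the gas phase unless the sentence names something else, and every barrier as measured from the separated molecules. The blind forecast that the methoxy member would have the lower barrier holds: the barrier in electronic energy above the separated molecules at ωB97M-V/def2-TZVP//B3LYP-D3(BJ)/def2-SVP in the gas phase for the methoxy member, 18.4 kcal/mol, is lower than that for the cyano member, 29.3 kcal/mol. As for the size of the gap, the blind forecast of 12.0 kcal/mol for the gap by which the methoxy member would lie below the other, both barriers taken in electronic energy above the separated molecules at ωB97M-V/def2-TZVP//B3LYP-D3(BJ)/def2-SVP in the gas phase, came out 1.1 kcal/mol too large, which counts as a hit. Set side by side, the barrier in electronic energy above the separated molecules at ωB97M-V/def2-TZVP//B3LYP-D3(BJ)/def2-SVP in the gas phase of the methoxy member lies 10.9 kcal/mol below that of the cyano member.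

Next come the transition states. By bond order is meant the Wiberg bond order in the IAO basis, by charge the IAO charge, at B3LYP-D3(BJ)/def2-SVP. The transition state is early in both members.

The varied group stands on C9. The bonds to ask about are C9-O10 and C1-O10. C1-O10 is further along than C9-O10 at the transition state of the cyano member, and C1-O10 is further along than C9-O10 at the transition state of the methoxy member. Then there is the peroxide bond: at the transition state of the cyano member, O10-O6 is further along than C9-O10, and at the transition state of the methoxy member, O10-O6 is further along than C9-O10. Its relation to the new bond at the methylene end is this: C1-O10 and O10-O6 are about equally far along at the transition state of the cyano member. For the moving proton, at the transition state of the cyano member, H10-O5 and O10-H10 are about equally far along, and at the transition state of the methoxy member, H10-O5 is less advanced than O10-O6.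

Two measures cover the bonds as a set: the mean share of their change in bond order that the several forming and breaking bonds have made at the transition state of the methoxy member, 21%, is smaller than that at the transition state of the cyano member, 29%, and the synchronicity at the transition state of the methoxy member, 0.58, is smaller than that at the transition state of the cyano member, 0.69.

Turning to the atoms themselves, the charge on C9 at the transition state of the methoxy member, 0.15 e, is more positive than that at the transition state of the cyano member, -0.13 e. On two of the oxygen atoms that take part, the charge on O10 at the transition state of the cyano member, -0.33 e, is more positive than that at the transition state of the methoxy member, -0.37 e, and the charge on O5 at the transition state of the cyano member, -0.48 e, is more positive than that at the transition state of the methoxy member, -0.52 e. The two members are about the same in the charge on H10 and the charge on O6, all at the transition state.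

At the end of the path, the reaction energy in electronic energy between the separate, relaxed molecules of the two sides at ωB97M-V/def2-TZVP//B3LYP-D3(BJ)/def2-SVP in the gas phase for the cyano member, -45.9 kcal/mol, is higher than that for the methoxy member, -50.6 kcal/mol. The barriers also have a second reading: the barrier in electronic energy above the separated molecules at B3LYP-D3(BJ)/def2-SVP in the gas phase for the cyano member, 16.3 kcal/mol, is higher than that for the methoxy member, 6.8 kcal/mol.

The charge on the methylene end remains: the charge on C1 at the transition state of the cyano member, -0.12 e, is more positive than that at the transition state of the methoxy member, -0.30 e. Does the charge on C1 at the transition state go along with the barrier in this pair?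

In this pair the lower barrier in electronic energy above the separated molecules at ωB97M-V/def2-TZVP//B3LYP-D3(BJ)/def2-SVP in the gas phase goes with the more negative charge on C1 at the transition state.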